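As drawn, the reaction `C[N+:1](=[CH2:7])[N-:3]C(=O)C(F)(F)F.Fc1ccc([C:5]#[CH:8])cc1>>C[N:1]1[CH2:7][CH:8]=[C:5](c2ccc(F)cc2)[N:3]1C(=O)C(F)(F)F` has a methyl group on N1, a trifluoroacetyl group on N3, a para-fluorophenyl group on C5 and one hydrogen on C8, while C7 is a methylene end with two hydrogens. As drawn, from left to right, this step is a 1,3-dipolar cycloaddition of an azomethine imine to an alkyne.

What are the two molecules on the left? The first, `[CH2:7]=[N+:1](C)[N-:3]C(=O)C(F)(F)F`, is an open chain with two formal charges: N1 is positive and double-bonded to C7, and N3, bonded to N1, is negative and carries the carbonyl carbon of the trifluoroacetyl group. The second, `[CH:8]#[C:5]c1ccc(F)cc1`, is a benzene ring with fluorine at one position and, para to it, the alkyne unit, in which C5 and C8 are joined by a triple bond.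

What stands on the right? The product `CN1CC=C(c2ccc(F)cc2)N1C(=O)C(F)(F)F` is one molecule with no formal charges. It holds a five-membered ring of three carbons and two nitrogens.

Which bonds are new, and which are gone? Two bonds form. C7-C8 joins the methylene end of the first molecule to the hydrogen-bearing alkyne carbon, and N3-C5 joins the negative nitrogen to the aryl-bearing alkyne carbon. No bond is gone outright: C7-N1 drops to a single bond, and C8-C5 drops from a triple to a double bond.

Where do the groups stand in the product? C7 lies between N1 and C8, with single bonds to both. The para-fluorophenyl group on C5 and the trifluoroacetyl group on N3 stand on neighbouring ring atoms.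

By reaction energy is meant the difference between the separate, relaxed molecules of the two sides; one set of geometries, optimised at B3LYP-D3(BJ)/def2-SVP, serves both levels; all energies are electronic energies in the gas phase. From B3LYP/def2-SVP to B3LYP-D3(BJ)/def2-SVP this step's reaction energy goes from -50.1 kcal/mol to -59.7 kcal/mol; that is a shift of -9.6 kcal/mol. In this class, with 448 steps counted, the shift has its median at -8.1 kcal/mol; -9.6 kcal/mol to -6.9 kcal/mol holds eight of ten; this step is among those counted and lies at the lower end of that span. As to a further step of the class, the class's rule gives that step's reaction energy at B3LYP-D3(BJ)/def2-SVP as the one at B3LYP/def2-SVP less 8.1 kcal/mol, allowing 1.5 kcal/mol, that span's farthest reach from its median; such a margin covers the move from one level to the other and says nothing of the error left at the second. This step by the rule: -50.1 kcal/mol less 8.1 kcal/mol comes to -58.2 kcal/mol, where B3LYP-D3(BJ)/def2-SVP gives -59.7 kcal/mol, a gap of 1.5 kcal/mol, inside the margin; the rule aside, 9.6 kcal/mol separates the value at B3LYP/def2-SVP from the value at B3LYP-D3(BJ)/def2-SVP.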